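`c1ccc([C:5]#[N+:9][CH2-:7])cc1.Brc1ccc([C:2]#[CH:6])cc1`

Note to self: read the drawing first. A phenyl group sits on C5, N9 stands next to C5, and the methylene end C7 is attached to N9; on the other partner a para-bromophenyl group sits on C2 of the triple bond, and C6 carries one hydrogen: `c1ccc([C:5]#[N+:9][CH2-:7])cc1.Brc1ccc([C:2]#[CH:6])cc1>>Brc1ccc([C:2]2=[CH:6][CH2:7][N:9]=[C:5]2c2ccccc2)cc1`.

On the left, N9 has the formal positive charge and C7 the formal negative one. C7 has two hydrogens on the left and keeps them on the right. C6 keeps its hydrogen too, so no hydrogen moves in this drawing. The bromine stands para to C2 on its ring, and no bond to it changes as drawn.

Comparing the two sides, C5-C2 forms and C7-C6 forms. Those are the two new bonds, so the two aryl-bearing carbons end up as neighbours, and C7 ends up bound to C6 while staying on N9. C2-C6 is a triple bond on the left and a double bond on the right, and so is C5-N9. The product as drawn holds a five-membered ring. Walking round it: C2, C6, C7, N9, C5, and back to C2. C6 sits between C2 and C7 there, and N9 sits between C7 and C5. Both formal charges are gone on the right.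

The step drawn here, read from left to right, is a 1,3-dipolar cycloaddition of a nitrile ylide to an alkyne.

Energies and distances come from the calculation. What follows is electronic energy at B3LYP-D3(BJ)/def2-SVP in the gas phase wherever nothing else is named, with each barrier counted from the complex of the two partners. The bond orders are of Wiberg's kind, in the IAO basis.

How high is the climb? The calculation gives an 11.7 kcal/mol barrier in electronic energy above the complex of the two partners at B3LYP-D3(BJ)/def2-SVP in the gas phase. Right beside it stands a 14.7 kcal/mol barrier in electronic energy above the complex of the two partners at ωB97M-V/def2-TZVP//B3LYP-D3(BJ)/def2-SVP in the gas phase.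

Where on the path does this transition state lie? The transition state lies at 25% of the stretch of the path in which the bonds change. Judged by how far the bond changes have come at the transition state, 18% on average (under 40% early, over 60% late), the transition state is early; the per cent of the stretch says where it lies on the way, which is another measure.

Do C7-C6 and C5-C2 change together, or one after the other? Along the path C7-C6 changes before C5-C2. C7-C6 is half changed at 42% of the stretch of the path in which the bonds change, and C5-C2 is half changed at 62% of that stretch. Along the path the bonds change in one stage.

Look at C5 and C2, and at C7 and C6: at 51% of the stretch of the path in which the bonds change the electronic energy at B3LYP-D3(BJ)/def2-SVP in the gas phase is 0.7 kcal/mol below the complex of the two partners, with C5-C2 at 2.32 Å (bond order 0.39), C7-C6 at 1.98 Å (0.67). Then, for the same pairs of atoms, at 98% of that stretch the energy is -61.5 kcal/mol, with C5-C2 at 1.65 Å (bond order 0.94), C7-C6 at 1.53 Å (1.01). The point at 98% of that stretch is not the path's end: its energy stands 20.3 kcal/mol above the minimum at the product end of the path. The step has a -81.8 kcal/mol reaction energy in electronic energy between the minima at the two ends of the path at B3LYP-D3(BJ)/def2-SVP in the gas phase.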